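`[CH:2]#[N+:6][CH2-:5].C[C:9](C)=[CH:4][N+](=O)[O-]`

Question: what does a methyl group in place of the hydrogen on C2 do to the addition of the nitrile ylide to the nitroalkene, both to its barrier and at its transition state?

The structures come first. The reaction as drawn is `[CH:2]#[N+:6][CH2-:5].C[C:9](C)=[CH:4][N+](=O)[O-]>>C[C:9]1(C)[CH:2]=[N:6][CH2:5][C@H:4]1[N+](=O)[O-]`, and the dipole of the other member is `[CH2-:5][N+:6]#[C:2]C`. C2 carries a hydrogen in the hydrogen member and a methyl group in the methyl member. Nothing else differs between the two. C2 is itself a reacting atom: C2-C9 forms and C5-C4 forms in this step. C9 carries two methyl groups, C4 carries the nitro group, and C5 is a methylene end bonded to N6. Both products are five-membered rings.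

The forecaster reasoned that a methyl group on C2 would push electron density into the dipole and make the addition a little easier. The forecaster thought that the same group would stand in the way of the new C2-C9 bond and that three methyl groups would come into close contact there. The forecaster concluded that this cost should outweigh the electronic gain and that the hydrogen member should have the lower barrier by a moderate gap.

Energies are given in electronic energy at ωB97M-V/def2-TZVP//B3LYP-D3(BJ)/def2-SVP in the gas phase and a barrier is counted from the separated molecules, unless something else is named. The blind forecast that the hydrogen member would have the lower barrier does not hold: the barrier in electronic energy above the separated molecules at ωB97M-V/def2-TZVP//B3LYP-D3(BJ)/def2-SVP in the gas phase for the hydrogen member, 3.3 kcal/mol, is higher than that for the methyl member, 0.9 kcal/mol. On the size of the gap, the blind forecast of 2.0 kcal/mol for the gap by which the hydrogen member would lie below the other, both barriers taken in electronic energy above the separated molecules at ωB97M-V/def2-TZVP//B3LYP-D3(BJ)/def2-SVP in the gas phase, came out 4.4 kcal/mol too large. In the calculation, the barrier in electronic energy above the separated molecules at ωB97M-V/def2-TZVP//B3LYP-D3(BJ)/def2-SVP in the gas phase of the methyl member lies 2.4 kcal/mol below that of the hydrogen member. For comparison, the barrier in electronic energy above the separated molecules at B3LYP-D3(BJ)/def2-SVP in the gas phase for the methyl member, -2.3 kcal/mol, is lower than that for the hydrogen member, 0.5 kcal/mol.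

Now the transition states, beginning with the bond at the changed atom. By bond order is meant the Wiberg bond order in the IAO basis, at B3LYP-D3(BJ)/def2-SVP. At C2, C2-C9 at the transition state of the hydrogen member, 2.21 Å, is shorter than that bond at the transition state of the methyl member, 2.28 Å. Within the hydrogen member, C5-C4 at the transition state of the hydrogen member, 2.74 Å, is longer than C2-C9, 2.21 Å, and C2-C9 is further along than C5-C4 at the transition state of the hydrogen member. Within the methyl member, C2-C9 at the transition state of the methyl member, 2.28 Å, is shorter than C5-C4, 2.76 Å, and C2-C9 is further along than C5-C4 at the transition state of the methyl member. Set side by side, the two members are about the same in the C5-C4 distance, the mean share of their change in bond order that the two forming bonds have made and the synchronicity, all at the transition state. The transition state is early in both members.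

There remains the end of the step. In the drawn product C9-C4 drops to a single bond and C2-N6 drops to a double bond inside the new ring. For the whole step, the reaction energy in electronic energy between the separate, relaxed molecules of the two sides at ωB97M-V/def2-TZVP//B3LYP-D3(BJ)/def2-SVP in the gas phase for the hydrogen member, -75.7 kcal/mol, is higher than that for the methyl member, -78.2 kcal/mol.

Does the barrier go along with the C2-C9 distance at the transition state?

In this pair the lower barrier in electronic energy above the separated molecules at ωB97M-V/def2-TZVP//B3LYP-D3(BJ)/def2-SVP in the gas phase goes with the longer C2-C9 distance at the transition state.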